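I read the drawing first: `C[C:6]#[N+:1][S-:5].CCO[CH:2]=[C:7](C)C>>CCO[C@@H:2]1[S:5][N:1]=[C:6](C)[C:7]1(C)C`. Partner A is `C[C:6]#[N+:1][S-:5]`, which bears N1, S5 and C6, and partner B is `CCO[CH:2]=[C:7](C)C`, which bears C2 and C7. C2 bears the ethoxy group and one hydrogen. C7 bears two methyl groups. N1 stands between C6 and S5, and C6 bears a methyl group. The step drawn here, read from left to right, is a 1,3-dipolar cycloaddition of a nitrile sulfide to an alkene.

What has to change? Two bonds form: C6-C7 and S5-C2. C7-C2 drops to a single bond. C6-N1 is drawn triple on the left and double on the right. The product holds a five-membered ring. I fix that picture and move on.

What would the structures alone lead me to expect? The forecaster reasoned that the ethoxy group on C2 would push electron density onto the far carbon C7. It reasoned that C7 would be the nucleophilic end of the alkene. The forecaster judged that C6 would be the most electrophilic site of partner A. It thought S5 would be the softer and less electrophilic end. The forecaster concluded that C6-C7 should be further along than S5-C2 at the transition state. The forecaster reasoned that the two methyl groups on C7 would stretch C6-C7 somewhat. It reasoned that a large sulfur atom would make S5-C2 long. The forecaster reasoned that partner A should be a reactive dipole and that partner B should be a good partner for it. It assumed the two methyl groups would add some resistance to the barrier.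

Now the saddle point. The optimised structure has C6-C7 at 2.19 Å and S5-C2 at 2.94 Å at the transition state. The forecast of 2.25 Å for C6-C7 was 0.06 Å too long, which counts as a hit. At the sulfur end, the forecast of 2.60 Å for S5-C2 was 0.34 Å too short. The finished ring has C6-C7 at 1.54 Å at the product end of the path and S5-C2 at 1.86 Å.

Bond orders are Wiberg bond orders in the IAO basis and charges are IAO charges, at B3LYP-D3(BJ)/def2-SVP. How far has each forming bond come? C6-C7 has covered 33% of the way to its product bond order at the transition state, while S5-C2 has covered 21% of the way to its product bond order. The blind forecast that C6-C7 would be further along than S5-C2 at the transition state has the numbers leaning in its favour: they put C6-C7 ahead, though not by enough on every measure for a firm call. On average the two forming bonds stand at 27% of their change in bond order at the transition state, and the transition state is early. I also note that along the path the bonds change in one stage.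

Which way does charge go? Partner B has given up 0.12 e of charge at the transition state, and partner A has taken up 0.12 e of charge at the transition state.

Now the height of the climb. Energies are given in enthalpy at ωB97M-V/def2-TZVP//B3LYP-D3(BJ)/def2-SVP in the gas phase, unless something else is named, and a barrier is counted from the complex of the two partners. The calculation gives a barrier of 19.0 kcal/mol in enthalpy above the complex of the two partners at ωB97M-V/def2-TZVP//B3LYP-D3(BJ)/def2-SVP in the gas phase. The blind forecast of 12.0 kcal/mol for the barrier in enthalpy above the complex of the two partners at ωB97M-V/def2-TZVP//B3LYP-D3(BJ)/def2-SVP in the gas phase was 7.0 kcal/mol too low.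

What does it cost to bend each partner into shape? The electronic distortion energy of partner B at B3LYP-D3(BJ)/def2-SVP in the gas phase, 9.3 kcal/mol, is smaller than that of partner A, 16.7 kcal/mol. The balance is plain: the 16.7 kcal/mol of electronic energy to distort partner A, the 9.3 kcal/mol of electronic energy to distort partner B and the electronic interaction energy of -20.7 kcal/mol between them add up to the barrier of 5.3 kcal/mol in electronic energy above the separated molecules at B3LYP-D3(BJ)/def2-SVP in the gas phase.

Where does the step end? It ends with a reaction energy in enthalpy between the minima at the two ends of the path at ωB97M-V/def2-TZVP//B3LYP-D3(BJ)/def2-SVP in the gas phase that comes to -39.2 kcal/mol.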